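`C/[N+:3]([CH2-:7])=[CH:8]/[C:4](C)=O.CNC(=O)[CH:5]=[CH2:9]`

Notes to self on this step, structures first. N3 carries a methyl group and the formal positive charge. It is joined to C7, a methylene end with the formal negative charge, and by a drawn double bond to C8. C8 has one hydrogen and bears an acetyl group, whose carbonyl carbon is C4. In the other molecule C5 bears the methylcarbamoyl group and C9 is the methylene end of the alkene. As drawn: `C/[N+:3]([CH2-:7])=[CH:8]/[C:4](C)=O.CNC(=O)[CH:5]=[CH2:9]>>CNC(=O)[C@@H:5]1[CH2:7][N:3](C)[C@H:8]([C:4](C)=O)[CH2:9]1`

The step drawn here, read from left to right, is a 1,3-dipolar cycloaddition of an azomethine ylide to an alkene.

Two bonds form, C8-C9 and C7-C5. C8, the acetyl-bearing carbon, pairs with C9, and C7 pairs with C5, the carbon that bears the methylcarbamoyl group. C9-C5 drops to a single bond, and so does N3-C8. The product as drawn is a five-membered ring holding one nitrogen, with a methyl group on that nitrogen and the acetyl and methylcarbamoyl groups on two ring carbons that have a single methylene between them. The ring runs N3, C7, C5, C9, C8 and back to N3. C4 stays outside that ring. The transition state on this path is exo, with the methylcarbamoyl group as the reference group.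

Two conventions for everything below. Energies are given in electronic energy at B3LYP-D3(BJ)/def2-SVP in the gas phase and a barrier is counted from the complex of the two partners, unless something else is named. By bond order is meant the Wiberg bond order in the IAO basis, by charge the IAO charge.

Now the atoms to watch, C8 with C9 and C7 with C5: the point at 2% of the stretch of the path in which the bonds change has an electronic energy at B3LYP-D3(BJ)/def2-SVP in the gas phase of 2.1 kcal/mol above the complex of the two partners, with 2.80 Å for C8-C9 (bond order 0.07), 2.69 Å for C7-C5 (0.08).

Where does the transition state lie? The transition state lies at 37% of the stretch of the path in which the bonds change. How far have the bond changes come there? Judged by how far the bond changes have come at the transition state, 30% on average (under 40% early, over 60% late), the transition state is early; the per cent of the stretch says where it lies on the way, which is another measure. The path has a single stage.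

How high is that transition state? The climb comes out as a barrier of 6.5 kcal/mol above the complex of the two partners, in electronic energy at B3LYP-D3(BJ)/def2-SVP in the gas phase. Beside it stands a barrier of 8.7 kcal/mol above the complex of the two partners, in electronic energy at ωB97M-V/def2-TZVP//B3LYP-D3(BJ)/def2-SVP in the gas phase.

Then C8 with C9 and C7 with C5 once more: the point at 76% of the stretch of the path in which the bonds change has an electronic energy at B3LYP-D3(BJ)/def2-SVP in the gas phase of 12.6 kcal/mol below the complex of the two partners, with 2.05 Å for C8-C9 (bond order 0.67), 1.67 Å for C7-C5 (0.88).

From the point at 76% of that stretch the energy has 27.6 kcal/mol yet to fall to the minimum at the product end of the path. For the step, the calculation finds a -40.2 kcal/mol reaction energy between the minima at the two ends of the path, in electronic energy at B3LYP-D3(BJ)/def2-SVP in the gas phase.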